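`C/[N:4]=[C:8](\C(F)(F)F)[O:7][c:6]1ccc(C2CC2)cc1>>C[N:4]([C:8](C(F)(F)F)=[O:7])[c:6]1ccc(C2CC2)cc1`

`C/[N:4]=[C:8](\C(F)(F)F)[O:7][c:6]1ccc([N+](=O)[O-])cc1>>C[N:4]([C:8](C(F)(F)F)=[O:7])[c:6]1ccc([N+](=O)[O-])cc1`

Read from left to right, both reactions drawn here are of one class: each is a Chapman rearrangement.

The two structures differ in one group: where the cyclopropyl member has a cyclopropyl ring, the nitro member has a nitro group. The rest of the two molecules is drawn alike. The cyclopropyl ring is joined to the benzene ring through one of its three carbons, and the nitro group through its nitrogen.

Each starting material is an aryl imidate. The carbon C8 bears a trifluoromethyl group, has a double bond to N4 and a single bond to O7. N4 carries a methyl group, and O7 is bonded to C6, a carbon of the benzene ring. The changed group stands on the ring carbon opposite C6, in the para position. It sits on no atom that gains or loses a bond, and on no neighbour of such an atom: two ring carbons lie between it and C6 on either way around the ring.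

The bond changes are the same in both reactions. The C6-N4 bond forms and the C6-O7 bond breaks, and the aryl ring ends up on N4. C8-N4 drops to a single bond and O7-C8 rises to a double bond. Each product is a tertiary amide: N4 bears the methyl group, the aryl ring and C8, and O7 is the carbonyl oxygen, with the trifluoromethyl group still on C8.

The two barriers have the same kind of zero: the reactant at its lowest located minimum; the numbers compared are electronic energies at B3LYP-D3(BJ)/def2-SVP; the energies in both media rest on the geometries optimised in the gas phase; which barrier is the lower is said only for gaps over 1.0 kcal/mol.

The cyclopropyl member's barrier stands at 44.5 kcal/mol and the nitro member's at 40.5 kcal/mol in the gas phase; between the two lies a gap of 4.0 kcal/mol, the nitro member being the lower.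

In a conductor-like polarizable continuum model of toluene the barrier is 43.5 kcal/mol for the cyclopropyl member and 38.4 kcal/mol for the nitro member; the nitro member's is the lower by 5.1 kcal/mol.

The change from the gas phase to the conductor-like model of toluene moves the cyclopropyl member's barrier by -1.0 kcal/mol and the nitro member's by -2.1 kcal/mol; the nitro member's barrier less the cyclopropyl member's makes a gap of -4.0 kcal/mol before the change and of -5.1 kcal/mol after, a move of 1.1 kcal/mol.

Taking the counted pairs of the class together, 178 pairs of 132 reactions, barriers move by 1.1 kcal/mol in the median, gaps by 0.4 kcal/mol, each taken without its sign; in eight of ten pairs the gap moves by 0.8 kcal/mol at most; 99 of the pairs have a gap that is called in the gas phase: in the conductor-like model of toluene the order is kept in 85 of these, turned round in none and too close to call in 14; this pair is one of those counted.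

With a further pair of the class in view, the gap in the gas phase carries over to the conductor-like model of toluene as it is, within 0.8 kcal/mol in eight cases of ten; a barrier by itself moves by 1.1 kcal/mol in the median, at least twice as far as a gap (0.4 kcal/mol); these numbers leave aside how near the continuum model comes to the truth.

Here the gap moves by 1.1 kcal/mol, which is beyond the allowance of 0.8 kcal/mol; the pair's order holds: the nitro member has the lower barrier in the gas phase and in the conductor-like model of toluene.

How often such an estimate holds was counted on some computed cases of the class; for further cases it may hold less often.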